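`C[C:3](C)([C:4](=O)O)[C@:6](N)(O)[CH3:7]`

Several features of the reactant stand out as drawn. C6 carries four groups: an amino group, a hydroxyl group, the methyl carbon C7 and the neighbouring carbon C3. C3 bears two further methyl groups and the carboxyl carbon C4, which holds a carbonyl oxygen and a hydroxyl oxygen. Neither C3 nor C6 carries a hydrogen. The atoms of interest lie in one short chain: C7 on C6, C6 on C3, C3 on C4.

The step as drawn is `C[C:3](C)([C:4](=O)O)[C@:6](N)(O)[CH3:7]>>C[C:3](C)=[C:6](N)O.O=[C:4](O)[CH3:7]`. One molecule on the left gives two on the right. Comparing the two sides, C7 is bonded to C6 on the left and to C4 on the right. The new bond C7-C4 forms, and C6-C7 and C3-C4 break, so two bonds are lost and one is made. C6-C3 rises to a double bond, which gives `C[C:3](C)=[C:6](N)O`: C6 keeps its amino and hydroxyl groups, and C3 keeps its two methyl groups. C4 departs with C7 and its two oxygens as `[CH3:7][C:4](=O)O`. At the transition state the reacting atoms C3, C4, C7 and C6 form a ring of four atoms.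

What would one expect from these structures alone? The forecaster reasoned that the lone pairs of the amino and hydroxyl groups on C6 should push electron density into the skeleton as the methyl group departs. It thought that this push would let C6-C7 loosen first, and it pictured C7-C4 forming somewhat later as C3-C4 stretches. It argued that the carboxyl oxygens could accept density as that bond lengthens. It thought that the two methyl groups on C3 would support the new double bond. Against this help, the forecaster judged a methyl group moving across a four-atom ring to be intrinsically costly. It reasoned that the bridging methyl group would be poorly stabilised, and that two single bonds would have to be largely broken before the new ones were well formed. From these costs the forecaster inferred a value for the barrier. The transition state should sit roughly midway, with bonds partly broken and partly formed. The forecaster expected a single passage through one transition state, with no pause in a region resembling an intermediate.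

The calculation can now take over. Unless something else is named, an energy here is an electronic energy at B3LYP-D3(BJ)/def2-SVP in the gas phase, and a barrier is counted from the minimum at the reactant end of the path. Wherever bonds are graded below, bond orders are Wiberg bond orders in the IAO basis.

How do C7-C4, C6-C7 and C3-C4 stand on the way to the saddle point? 25% into the stretch of the path in which the bonds change, the electronic energy at B3LYP-D3(BJ)/def2-SVP in the gas phase stands at 66.5 kcal/mol above the minimum at the reactant end of the path; C7-C4 is 2.23 Å long (bond order 0.20), C6-C7 is 2.28 Å long (0.48), C3-C4 is 1.53 Å long (0.91).

Next to locate is the saddle point itself. The transition state lies at 37% of the stretch of the path in which the bonds change. The top of the path carries a barrier of 73.6 kcal/mol in electronic energy above the minimum at the reactant end of the path at B3LYP-D3(BJ)/def2-SVP in the gas phase. Beside it stands a barrier of 78.3 kcal/mol in electronic energy above the minimum at the reactant end of the path at ωB97M-V/def2-TZVP//B3LYP-D3(BJ)/def2-SVP in the gas phase. The blind forecast of 65.0 kcal/mol for the barrier in electronic energy above the minimum at the reactant end of the path at B3LYP-D3(BJ)/def2-SVP in the gas phase lies 8.6 kcal/mol under the calculated value. In terms of its place on the path, the blind forecast that the transition state would be central holds: judged by how far the bond changes have come, the transition state is central.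

Do the bonds change together, or one after the other? C6-C7 reaches half of its change at 25% of the stretch of the path in which the bonds change, C7-C4 reaches half of its change at 38% of that stretch, and C3-C4 reaches half of its change at 77% of that stretch. Along the path C3-C4 lags behind C7-C4, and along the path C3-C4 lags behind C6-C7. The forecaster's guess that two single bonds would be largely broken before the new ones were well formed does not hold for C3-C4. Concerning the sequence at C7, the blind forecast that C6-C7 would change before C7-C4 along the path has the numbers leaning in its favour: they put C6-C7 ahead, though not by enough on every measure for a firm call. The forecast that the path would run in one stage holds: the path has a single stage.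

Past the barrier, the bond to watch is C3-C4, with C7-C4 beside it. 100% into the stretch of the path in which the bonds change, the electronic energy at B3LYP-D3(BJ)/def2-SVP in the gas phase stands at 28.6 kcal/mol above the minimum at the reactant end of the path; C7-C4 is 1.51 Å long (bond order 0.98), C6-C7 is 2.86 Å long (0.00), C3-C4 is 2.32 Å long (0.14). At 100% of that stretch the path is not yet at its end: the energy there lies 17.0 kcal/mol above the minimum at the product end of the path. For the whole step the calculation finds a reaction energy in electronic energy between the minima at the two ends of the path at B3LYP-D3(BJ)/def2-SVP in the gas phase that comes to 11.6 kcal/mol.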